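`C=[CH:7][N@@H+:4](C)[O-:9]`

Four groups sit on N4 in the reactant of `C=[CH:7][N@@H+:4](C)[O-:9]>>C=[CH:7][O:9][NH:4]C`: a methyl group, a hydrogen atom, the vinyl group through its inner carbon C7, and the oxygen O9. Sorted by what happens to the bonds, this step stands with steps that start from one molecule, from a public data set, recomputed alike, in which likewise a carbon-oxygen bond forms and a carbon-nitrogen bond breaks. In the steps of one class the same bonds change and the same ones share an atom; the members have at most 10 non-hydrogen atoms. The reactant is an open-chain amine oxide with a formal positive charge on N4, a formal negative charge on O9 and a net charge of zero. The four groups on N4 differ, and the drawing fixes the configuration at this stereocentre. C7 belongs to the carbon-carbon double bond, bears one hydrogen and is joined to the terminal methylene carbon. O9 is bonded to N4 alone. C7 and O9 are both attached to N4 in the reactant and share no bond with each other. The two structures are isomers, and the step is a rearrangement within one molecule. Two bonds change, and both are at C7: N4-C7 breaks and C7-O9 forms. The new C7-O9 bond makes O9 a neutral oxygen between the vinyl group and N4, and N4 is a neutral amine nitrogen bearing the methyl group, its hydrogen and O9. Counted from the minimum at the reactant end of the path: electronic energies, gas phase, geometries from B3LYP-D3(BJ)/def2-SVP throughout. The barrier of this step: 28.5 kcal/mol at B3LYP/def2-SVP; 29.3 kcal/mol at B3LYP-D3(BJ)/def2-SVP; the move, +0.8 kcal/mol. That move has a median of +0.8 kcal/mol in its class (145 steps computed alike) and runs from +0.2 kcal/mol to +1.2 kcal/mol in eight of ten: this step lies inside that span. What carries over to a next step computed alike is the barrier at B3LYP/def2-SVP plus the class's median, with an allowance of 0.6 kcal/mol, as an estimate of the barrier at B3LYP-D3(BJ)/def2-SVP: of the steps counted, eight of ten or more bear that out. Left as it stands, this step's 28.5 kcal/mol at B3LYP/def2-SVP lies 0.8 kcal/mol from its barrier at B3LYP-D3(BJ)/def2-SVP; adding the median gives 29.3 kcal/mol and leaves 0.0 kcal/mol: within the allowance. This step belongs to the 145 steps counted.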